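The bonds to be made and broken carry their atom labels in `CCOC(=O)/[CH:2]=[CH:9]/C.C[C:10](=[O:5])[O:7][OH:4]>>CCOC(=O)[C@H:2]1[C@H:9](C)[O:4]1.C[C:10]([OH:5])=[O:7]`: C9-O4, C2-O4 and H4-O5 form, while O4-H4 and O4-O7 break. As drawn, from left to right, this step is an epoxidation of an alkene by a peracid (the Prilezhaev reaction).

Start with the alkene, `C/[CH:9]=[CH:2]/C(=O)OCC`, an ethyl ester with its carbon-carbon double bond between C2 and C9. C2 carries one hydrogen and sits directly on the carbonyl carbon of the ester group. C9 carries one hydrogen and a methyl group. Each alkene carbon therefore bears one group besides its hydrogen, and the two groups differ: an ester group at one end, a methyl group at the other. As drawn, these two groups stand trans across the double bond.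

The oxygen comes from `C[C:10](=[O:5])[O:7][OH:4]`, peracetic acid. Walk along its chain: C10 carries a methyl group, a double bond to O5 and a single bond to O7. O7 is joined to O4, and O4 carries H4. O4 is thus the outer oxygen of the peroxide link, and it is the one atom of the peracid that goes over to the alkene.

Now follow the atoms. O4 gives up O4-O7 and O4-H4, and it takes on C9-O4 and C2-O4, so one oxygen ends up bonded to both alkene carbons. C9-C2 drops to a single bond. H4 stays within the peracid fragment, moving from O4 to O5 in the same step. On that fragment, O7-C10 rises to a double bond and C10-O5 drops to a single bond, so the two oxygens on C10 trade places: the old carbonyl oxygen O5 now carries the hydrogen, and the old peroxide oxygen O7 is the new carbonyl oxygen.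

On the right stand two molecules. The first is the epoxide `CCOC(=O)[C@@H:2]1[O:4][C@H:9]1C`, whose three-membered ring consists of C2, C9 and O4. The ester group remains on C2 and the methyl group on C9, and each ring carbon keeps its hydrogen. The second is acetic acid, `CC(=O)O`. The ethyl group, the ester carbonyl and both methyl groups come through as drawn, with no bond of theirs changed.

How far a bond has come means the share that it has made of its change in Wiberg bond order between the path's two ends; energies are electronic, at B3LYP-D3(BJ)/def2-SVP, in the gas phase, counted from the complex of the two partners. The barrier comes to 20.5 kcal/mol, the reaction energy to -50.4 kcal/mol. The saddle point in numbers: C9-O4 1.94 Å (bond order 0.37), C2-O4 2.12 Å (bond order 0.29), H4-O5 1.57 Å (bond order 0.18), O4-H4 1.02 Å (bond order 0.68) and O4-O7 1.85 Å (bond order 0.51). At the saddle point the several forming and breaking bonds have come 30% of their way on the mean; its class, 120 steps computed alike, has a median of 28%, with eight of ten from 23% to 32%: this step lies inside that span. Of these steps the half with a reaction energy of -52.6 kcal/mol or under has its saddle points at a median of 27%, the other half at 29%: in this class the bonds have come less far at the saddle points of the more downhill steps; this step is of the less downhill half. Three classes, computed alike and ordered by their median reaction energies, each with that median and, behind it, the median of how far the bonds have come at its saddle points: this step's class, 120 steps: -52.6 kcal/mol, 28%; a transfer of two hydrogens from an amine borane to a carbonyl group, 97 steps: -15.3 kcal/mol, 38%; a Cope rearrangement, 509 steps: -2.0 kcal/mol, 49%. Eight of ten or more of the steps of this step's class keep within 5 points of its median; allow for as much on a next step of the class; less far the more downhill that next step is.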